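The reaction as drawn is `Clc1ccc([N:6]=[N+:1]=[N-:9])cc1.C[C:7](C)=[CH:2]OC(F)(F)F>>C[C:7]1(C)[N:6](c2ccc(Cl)cc2)[N:1]=[N:9][C@H:2]1OC(F)(F)F`. In the azide `[N-:9]=[N+:1]=[N:6]c1ccc(Cl)cc1`, N6 carries the aryl ring, N1 stands in the middle of the chain and N9 is its free end. In the alkene `C[C:7](C)=[CH:2]OC(F)(F)F`, C7 carries two methyl groups and C2 carries a hydrogen and the trifluoromethoxy group. The bonds N6-C7 and N9-C2 form. The product `C[C:7]1(C)[C@H:2](OC(F)(F)F)[N:9]=[N:1][N:6]1c1ccc(Cl)cc1` holds a five-membered ring. In the second member, the 4-chlorophenyl group on N6 gives way to the pentafluorophenyl group of `[N-:9]=[N+:1]=[N:6]c1c(F)c(F)c(F)c(F)c1F`. The varied group therefore sits directly on one end of the forming bond N6-C7, and the alkene is unchanged.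

The forecaster reasoned that the alkene would act as the nucleophile and that the barrier would fall as the azide grew more electrophilic. A single para chlorine was expected to pull only mildly on the azide, whereas five fluorines should withdraw strongly and prepare N9 to accept C2. The two ortho fluorines should also hinder the approach of N6 to C7, and that cost was expected to take back part of the electronic gain without reversing it. The forecaster concluded that the pentafluorophenyl member would have the lower barrier, and it guessed a value for the gap between the two.

Unless something else is named, an energy here is an electronic energy at ωB97M-V/def2-TZVP on geometries from B3LYP-D3(BJ)/def2-SVP in the gas phase and a barrier is counted from the separated molecules. On the order of the two members, the blind forecast that the pentafluorophenyl member would have the lower barrier holds: the barrier in electronic energy above the separated molecules at ωB97M-V/def2-TZVP//B3LYP-D3(BJ)/def2-SVP in the gas phase for the 4-chlorophenyl member, 21.8 kcal/mol, is higher than that for the pentafluorophenyl member, 19.7 kcal/mol. The blind forecast of 2.5 kcal/mol for the gap by which the pentafluorophenyl member would lie below the other, both barriers taken in electronic energy above the separated molecules at ωB97M-V/def2-TZVP//B3LYP-D3(BJ)/def2-SVP in the gas phase, came out 0.4 kcal/mol too large, which counts as a hit. In the calculation, the barrier in electronic energy above the separated molecules at ωB97M-V/def2-TZVP//B3LYP-D3(BJ)/def2-SVP in the gas phase of the pentafluorophenyl member lies 2.1 kcal/mol below that of the 4-chlorophenyl member.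

The questions at each transition state concern the forming bonds N6-C7 and N9-C2 and the charges on their four atoms. For these quantities, the charges are IAO charges and the bond orders are of Wiberg's kind, in the IAO basis, at B3LYP-D3(BJ)/def2-SVP. The two members are about the same in the mean share of their change in bond order that the two forming bonds have made, the charge on N6, the charge on N9, the charge on C7, the charge on C2 and the synchronicity, all at the transition state. Along the path, the transition state is early in both members. The step ends at the ring `CC1(C)[C@H](OC(F)(F)F)N=NN1c1ccc(Cl)cc1` or its pentafluorophenyl counterpart `CC1(C)[C@H](OC(F)(F)F)N=NN1c1c(F)c(F)c(F)c(F)c1F`, and there the reaction energy in electronic energy between the separate, relaxed molecules of the two sides at ωB97M-V/def2-TZVP//B3LYP-D3(BJ)/def2-SVP in the gas phase for the pentafluorophenyl member, -30.9 kcal/mol, is lower than that for the 4-chlorophenyl member, -28.4 kcal/mol. For a second view of the two barriers, the barrier in electronic energy above the separated molecules at B3LYP-D3(BJ)/def2-SVP in the gas phase for the pentafluorophenyl member, 13.1 kcal/mol, is lower than that for the 4-chlorophenyl member, 16.0 kcal/mol.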